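`C[C:6](=[O:7])[C:1](O)(O)[C:8](=O)O`

C8-O7 forms and C1-C8 breaks in this reaction: `C[C:6](=[O:7])[C:1](O)(O)[C:8](=O)O>>C[C:6]([O:7][C:8](=O)O)=[C:1](O)O`. A class here gathers steps in which the same bonds change; in this step a carbon-oxygen bond forms, a carbon-carbon bond breaks, a carbon-carbon single bond becomes a double bond and a carbon-oxygen double bond becomes a single bond; its fellow members are steps that start from one molecule, from two public data sets, recomputed here. The class takes in which changing bonds share an atom and leaves out all else in a structure; in size the members go up to 10 non-hydrogen atoms.

The reactant is a neutral chain of four carbons, with no formal charge anywhere in the drawing. A methyl group stands at one end, on C6, and C6 carries the ketone oxygen O7 through a double bond. C6 is joined to C1, a carbon with two hydroxyl groups on it. C1 is joined in turn to C8, the carbon of a carboxylic acid group, which has a carbonyl oxygen and a hydroxyl group of its own. O7 and C8 are linked through C6 and C1, a stretch of four atoms. The acid carbon changes partner. C1-C6 rises to a double bond and C6-O7 drops to a single bond. At the saddle point the reacting atoms C1, C6, O7 and C8 form a ring of four atoms. The product is an isomer of the reactant, and what is new in it is the C8-O7 link and the C1-C6 double bond. C8 now bears three oxygens, O7 among them, C6 bears the methyl group and O7, and C1 bears its two hydroxyl groups on a doubly bonded carbon.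

The two barriers told here count from the minimum at the reactant end of the path; in this class one molecule passes through the saddle point; all at B3LYP-D3(BJ)/def2-SVP, geometries and harmonic frequencies too, as an ideal gas at 298.15 K and 1 atm. A Gibbs free energy of activation adds to the electronic barrier the changes in zero-point energy, thermal enthalpy and, times minus the temperature, entropy. This step's barrier: 62.3 kcal/mol in electronic energy, 61.2 kcal/mol in free energy; the correction is -1.1 kcal/mol. Among 244 steps of this class the correction runs from -3.2 kcal/mol to -0.4 kcal/mol in four cases of five, with -1.8 kcal/mol as its median; the step told here lies inside that range. A margin of 1.4 kcal/mol around the electronic barrier less 1.8 kcal/mol took in at least four in five of these steps: keep it for a further step. Here: 60.5 kcal/mol with the median correction, 61.2 kcal/mol by the calculation: 0.7 kcal/mol apart, inside the margin.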